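In `[CH2:2]=[C:3]1CCCC[C:8]1=[CH2:1]` two exocyclic methylene groups, C1 and C2, sit on the neighbouring ring carbons C8 and C3 of a six-membered carbocycle. In `C=C[CH:7]=[O:5]` the aldehyde carbon C7 carries the oxygen O5 and a vinyl group. The product `C=C[C@@H:7]1[CH2:2][C:3]2=[C:8](CCCC2)[CH2:1][O:5]1` shows what has to happen. C2-C7 forms and C1-O5 forms, so a new ring with one oxygen atom is closed onto the carbocycle. C3-C8 rises to a double bond, while C2-C3, C8-C1 and C7-O5 each drop to a single bond. The vinyl group stays on C7 and takes no part. At the saddle point the reacting atoms form a ring of six atoms, in the exo shape.

The forecaster reasoned that the carbocycle fixes the two methylene groups in the arrangement needed for ring closure, so that no conformational price should be paid beforehand. It reasoned that a carbonyl group should be a weaker partner than an alkene because its double bond is strong. The barrier was therefore expected in the range of uncatalysed additions of this kind. For the reaction energy the forecaster argued that the exchange of two pi bonds for two sigma bonds and the new tetrasubstituted double bond should release energy, but that the new carbon-oxygen single bond would pay back less than a carbon-carbon bond.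

A convention comes before any energy: what follows is electronic energy at ωB97M-V/def2-TZVP on geometries from B3LYP-D3(BJ)/def2-SVP in the gas phase wherever nothing else is named, with each barrier counted from the separated molecules. For this saddle point the calculation finds a barrier in electronic energy above the separated molecules at ωB97M-V/def2-TZVP//B3LYP-D3(BJ)/def2-SVP in the gas phase that comes to 26.7 kcal/mol. On the height of the step, the blind forecast of 22.0 kcal/mol for the barrier in electronic energy above the separated molecules at ωB97M-V/def2-TZVP//B3LYP-D3(BJ)/def2-SVP in the gas phase lies 4.7 kcal/mol under the calculated value. Across the whole step the computed balance is a -27.7 kcal/mol reaction energy in electronic energy between the separate, relaxed molecules of the two sides at ωB97M-V/def2-TZVP//B3LYP-D3(BJ)/def2-SVP in the gas phase. The blind forecast of -20.0 kcal/mol for the reaction energy in electronic energy between the separate, relaxed molecules of the two sides at ωB97M-V/def2-TZVP//B3LYP-D3(BJ)/def2-SVP in the gas phase lies 7.7 kcal/mol over the calculated value.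

The starting point of the count can be moved. The two partners form a complex on the way to the saddle point, and from that zero the same structure has a barrier in electronic energy above the complex of the two partners at ωB97M-V/def2-TZVP//B3LYP-D3(BJ)/def2-SVP in the gas phase that comes to 31.1 kcal/mol.

The level of theory can be changed as well: keeping the structures of the saddle point and of the minima on both sides as B3LYP-D3(BJ)/def2-SVP gave them, the barrier in electronic energy above the separated molecules in the gas phase is 20.3 kcal/mol at B3LYP-D3(BJ)/def2-SVP, 23.8 kcal/mol at B3LYP-D3(BJ)/def2-TZVP, 25.5 kcal/mol at M06-2X/6-311+G(d,p), 26.3 kcal/mol at M06-2X/def2-TZVP and 26.7 kcal/mol at ωB97M-V/def2-TZVP. Against the level of the geometries itself, in electronic energy in the gas phase, the change from B3LYP-D3(BJ)/def2-SVP to B3LYP-D3(BJ)/def2-TZVP//B3LYP-D3(BJ)/def2-SVP raises the barrier, counted from the separated molecules, by 3.5 kcal/mol. With the other functional, in electronic energy in the gas phase, the change from B3LYP-D3(BJ)/def2-SVP to M06-2X/6-311+G(d,p)//B3LYP-D3(BJ)/def2-SVP raises the barrier, counted from the separated molecules, by 5.2 kcal/mol. Finally, in electronic energy in the gas phase, the change from B3LYP-D3(BJ)/def2-SVP to M06-2X/def2-TZVP//B3LYP-D3(BJ)/def2-SVP raises the barrier, counted from the separated molecules, by 5.9 kcal/mol.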